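In `C[S:9]c1c(F)c(F)c(F)c(F)c1F.C[C:1](=[O:2])[O:3][OH:6]>>C[S@@:9](c1c(F)c(F)c(F)c(F)c1F)=[O:6].C[C:1]([OH:2])=[O:3]`, S9-O6 and H6-O2 have to form, while O6-H6 and O6-O3 have to break.

As drawn, from left to right, this step is an oxidation of a sulfide or thiophene at sulfur by a peracid.

What carries the sulfur? It is the sulfide `C[S:9]c1c(F)c(F)c(F)c(F)c1F`. S9 has two single bonds to carbon, one to a methyl group and one to a benzene ring. The other five ring carbons each bear a fluorine atom, so the ring has five fluorine atoms and no hydrogen. S9 bears no oxygen in this molecule.

What carries the oxygen? It is the peracid `C[C:1](=[O:2])[O:3][OH:6]`, peracetic acid. C1 bears a methyl group, a double bond to O2 and a single bond to O3. O3 is joined to O6 by a single bond, and O6 bears H6, at the end of the chain. O2 and H6 share no bond as drawn.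

What becomes of O6? It is the oxygen that S9 takes up. S9-O6 forms, O6-O3 breaks and O6-H6 breaks, so O6 keeps neither of its bonds from the peracid. Its one neighbour is now S9, in `C[S@:9](=[O:6])c1c(F)c(F)c(F)c(F)c1F`. The new sulfur-oxygen bond is drawn as a double bond, and S9, with its methyl group, its ring and O6, is drawn as a stereocentre.

What becomes of the rest of the peracid? H6-O2 forms, C1-O2 drops to a single bond, and O3-C1 rises to a double bond. The result is acetic acid, `C[C:1](=[O:3])[OH:2]`, in which O2 bears the former H6 and O3 is the carbonyl oxygen.

Which bonds stay untouched? The carbon-fluorine bonds, the bonds of the ring, the two bonds from S9 to carbon and the methyl group on C1 all stand outside the list of changes.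

B3LYP-D3(BJ)/def2-SVP for energies, geometries and harmonic frequencies alike, ideal gases at 298.15 K and 1 atm each; in this class two molecules meet at the saddle point, and barriers count from the separated molecules.

Added here are the changes in zero-point energy and thermal enthalpy and the entropy term, which is minus the temperature times the change in entropy.

The barrier goes from 10.6 kcal/mol in electronic energy to 20.6 kcal/mol in free energy: by +10.0 kcal/mol.

Two molecules become one unit at the saddle point, so free motion turns into vibration: the entropy term alone comes to +10.3 kcal/mol.

69 reactions counted for the class: a median correction of +10.5 kcal/mol, four in five between +9.8 kcal/mol and +11.9 kcal/mol; here it lies inside that range.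

What to try on a further reaction of the class: add 10.5 kcal/mol, allow a margin of 1.4 kcal/mol; at least four cases in five stayed inside that.

Here: 21.1 kcal/mol by the sum, 20.6 kcal/mol by the calculation: 0.5 kcal/mol apart, inside the margin.

How often such an estimate holds was counted on some computed cases of the class; for further cases it may hold less often.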